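The step as drawn: `C[C:8](O)=[O:6].C#[C:9][CH:1](C)[CH3:5]>>C[CH:1]=[CH2:5].C#[C:9][C:8](C)(O)[OH:6]`. A class here gathers steps in which the same bonds change; in this step a carbon-carbon bond forms, a hydrogen-oxygen bond forms, a carbon-carbon bond breaks, a carbon-hydrogen bond breaks, a carbon-carbon single bond becomes a double bond and a carbon-oxygen double bond becomes a single bond; its fellow members are steps that start from two molecules, from a public data set, recomputed here. The class takes in which changing bonds share an atom and leaves out all else in a structure; in size the members go up to 10 non-hydrogen atoms.

Two bonds have to be made, C9-C8 and H5-O6, and two have to be broken, C1-C9 and C5-H5. One molecule is acetic acid. C8 is its carboxyl carbon, carrying a methyl group and a hydroxyl group, and O6 is the carbonyl oxygen, double-bonded to C8. The other molecule is a terminal alkyne. Its inner alkyne carbon, C9, is bonded to C1, a carbon that bears one hydrogen and two methyl groups. C5 is the carbon of one of those methyl groups, and H5 is one of its three hydrogens. The ethynyl group passes from C1 to C8, and H5 passes from C5 to O6. C1-C5 rises to a double bond and C8-O6 drops to a single bond. At the saddle point, C9, C8, O6, H5, C5 and C1 make up a ring of six reacting atoms. New in the products are propene, with its double bond between C1 and C5 and a methyl group on C1, and a carbon C8 that now bears the ethynyl group, a methyl group and two hydroxyl groups, one of them O6 with the former H5 on it.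

Measured from the separated molecules, the two barriers share one level, B3LYP-D3(BJ)/def2-SVP in the gas phase, which also gave geometries and harmonic frequencies; in this class two molecules meet at the saddle point. A barrier with zero-point energy is the electronic barrier plus the change in the energy that vibrations retain at absolute zero. The electronic barrier of this step, 77.3 kcal/mol, becomes 74.1 kcal/mol with zero-point energy: the correction amounts to -3.2 kcal/mol. 48 steps of the class are counted: their median correction is -2.1 kcal/mol, and four of five run from -3.6 kcal/mol to -0.9 kcal/mol; this step's correction lies inside that range. For a further step of the class: its electronic barrier less 2.1 kcal/mol, margin 1.5 kcal/mol: enough in at least four of five counted steps. Here: 77.3 kcal/mol less 2.1 kcal/mol leaves 75.2 kcal/mol, against 74.1 kcal/mol computed: 1.1 kcal/mol apart, inside the margin. B3LYP-D3(BJ)/def2-SVP puts this step's electronic barrier too low: on the same geometries ωB97M-V/def2-TZVP gives 88.3 kcal/mol.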